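One position varies in this series: the group on the methylene carbon next to the triple bond of a terminal alkyne. Six groups are tried there: 1,3-dioxolan-2-yl, methoxycarbonyloxy, (methoxycarbonyl)methyl, 2-pyridyl, acetoxymethyl and 3-pyridyl. Each of the six alkynes meets the same diazo compound, `CCC(C)=[N+]=[N-]`, whose carbon bears a methyl and an ethyl group. For the 1,3-dioxolan-2-yl member the reaction as drawn is `CC[C:8](C)=[N+:5]=[N-:2].C1COC(C[C:4]#[CH:7])O1>>CC[C@@:8]1(C)[N:5]=[N:2][CH:7]=[C:4]1CC1OCCO1`.

The labels serve for all six members. C8 is the diazo carbon, N5 the central nitrogen and N2 the terminal nitrogen; C7 is the alkyne carbon that bears hydrogen, and C4 the alkyne carbon that bears the methylene. Two bonds form, C8-C4 and N2-C7, and the reacting atoms C8, N5, N2, C7 and C4 make a ring of five atoms at the transition state. C8-N5 drops to a single bond. C4-C7 is drawn as a triple bond in the alkyne and as a double bond in the product. In the product the methyl and ethyl groups both stand on the ring atom C8, and the methylene with its group stands on C4.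

None of the six groups is bonded to those five atoms: the methylene stands between each group and C4. As drawn, the alkynes fall into three sets. In `C#CCOC(=O)OC` the atom bound to the methylene is an oxygen, which carries the carbonyl of the methoxycarbonyloxy group. In `C#CCCC(=O)OC` and `C#CCCOC(C)=O` a second methylene stands between the methylene and the ester group, which is attached through its carbonyl carbon in the (methoxycarbonyl)methyl member and through its single-bonded oxygen in the acetoxymethyl member. In `C#CCC1OCCO1`, `C#CCc1ccccn1` and `C#CCc1cccnc1` the methylene is bound directly to a ring carbon. The ring of the 1,3-dioxolan-2-yl group has five atoms, and its two oxygens flank that carbon. The pyridine rings have six atoms: in the 2-pyridyl member the ring nitrogen is bonded to the carbon that bears the methylene, and in the 3-pyridyl member one carbon lies between them.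

How high is the barrier to this ring closure, and how does it vary across the three sets? What follows is electronic energy at ωB97M-V/def2-TZVP on geometries from B3LYP-D3(BJ)/def2-SVP in the gas phase, with each barrier counted from the separated molecules, wherever nothing else is named. Among the six, the lowest barrier in electronic energy above the separated molecules at ωB97M-V/def2-TZVP//B3LYP-D3(BJ)/def2-SVP in the gas phase in the series is 9.3 kcal/mol, for the methoxycarbonyloxy member. Beside it stands a barrier for the 1,3-dioxolan-2-yl member of 11.9 kcal/mol in electronic energy above the separated molecules at ωB97M-V/def2-TZVP//B3LYP-D3(BJ)/def2-SVP in the gas phase. The next pair joins an ester member and a pyridyl member, and the barrier in electronic energy above the separated molecules at ωB97M-V/def2-TZVP//B3LYP-D3(BJ)/def2-SVP in the gas phase for the (methoxycarbonyl)methyl member, 11.7 kcal/mol, and that for the 2-pyridyl member, 11.9 kcal/mol, are about the same. The last pair joins the same two kinds of group: the barrier in electronic energy above the separated molecules at ωB97M-V/def2-TZVP//B3LYP-D3(BJ)/def2-SVP in the gas phase for the 3-pyridyl member, 12.6 kcal/mol, is higher than that for the acetoxymethyl member, 11.3 kcal/mol. Over all six the calculation spans a range of 3.3 kcal/mol between the lowest and the highest value of the barrier in electronic energy above the separated molecules at ωB97M-V/def2-TZVP//B3LYP-D3(BJ)/def2-SVP in the gas phase in the series.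

Next the reaction energy: how does it vary over the same six members? In rising order of the reaction energy in electronic energy between the separate, relaxed molecules of the two sides at ωB97M-V/def2-TZVP//B3LYP-D3(BJ)/def2-SVP in the gas phase: the methoxycarbonyloxy member, -63.5 kcal/mol; the (methoxycarbonyl)methyl member, -61.8 kcal/mol, and the 3-pyridyl member, -61.5 kcal/mol, and the 1,3-dioxolan-2-yl member, -61.4 kcal/mol, and the 2-pyridyl member, -61.2 kcal/mol, and the acetoxymethyl member, -61.1 kcal/mol, about the same.

The remaining questions concern the transition state itself. In what follows, by bond order is meant the Wiberg bond order in the IAO basis, at B3LYP-D3(BJ)/def2-SVP. How far along the path does that point stand? The transition state is early in all six members. Turning to the member with oxygen on the methylene, at the transition state of the methoxycarbonyloxy member, C8-C4 and N2-C7 are about equally far along, and on average the two forming bonds stand at 25% of their change in bond order at the transition state of the methoxycarbonyloxy member. In the two pyridyl members, on average the two forming bonds stand at 26% of their change in bond order at the transition state of the 2-pyridyl member, and on average the two forming bonds stand at 26% of their change in bond order at the transition state of the 3-pyridyl member.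

How evenly do the two new bonds grow in each member? For three members the calculation has a synchronicity of 0.92 at the transition state of the 1,3-dioxolan-2-yl member, a synchronicity of 0.95 at the transition state of the methoxycarbonyloxy member and a synchronicity of 0.91 at the transition state of the (methoxycarbonyl)methyl member. The other three come out with a synchronicity of 0.93 at the transition state of the 2-pyridyl member, a synchronicity of 0.92 at the transition state of the acetoxymethyl member and a synchronicity of 0.93 at the transition state of the 3-pyridyl member.

And what separates the terminal nitrogen from the alkyne carbon at that point? The optimised structures of three members have N2-C7 at 2.29 Å at the transition state of the 1,3-dioxolan-2-yl member, N2-C7 at 2.28 Å at the transition state of the methoxycarbonyloxy member and N2-C7 at 2.30 Å at the transition state of the (methoxycarbonyl)methyl member. Those of the other three have N2-C7 at 2.26 Å at the transition state of the 2-pyridyl member, N2-C7 at 2.29 Å at the transition state of the acetoxymethyl member and N2-C7 at 2.27 Å at the transition state of the 3-pyridyl member.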